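`Br[C:6](=[CH2:7])[CH:3]=[O:2].C1C[CH:4]=[CH:5]O1>>Br[C:6]1=[CH:3][O:2][C@H:5]2OCC[C@H:4]2[CH2:7]1`

`CC[C:6](=[CH2:7])[CH:3]=[O:2].C1C[CH:4]=[CH:5]O1>>CC[C:6]1=[CH:3][O:2][C@H:5]2OCC[C@H:4]2[CH2:7]1`

The pair shown is made of two reactions of a single class: from left to right as drawn, a hetero-Diels-Alder reaction of a heterodiene with an alkene each time.

The bromo member and the ethyl member have the same alkene on the left-hand side: a five-membered ring of four carbons and one oxygen, in which C4 and C5 carry the double bond and C5 is the carbon bonded to the ring oxygen. The second molecule on that side is, in each case, a chain of four atoms, C7, C6, C3 and O2, with a methylene end at C7 and an aldehyde carbon at C3. On the right-hand side of each reaction stands one molecule with two rings: the five-membered ring, now fused at C4 and C5 to a new six-membered ring of O2, C3, C6, C7, C4 and C5. Two bonds form, C7-C4 and O2-C5. C7-C6, C3-O2 and C4-C5 each drop to a single bond, and C6-C3 rises to a double bond. The one group that is changed stands on C6: a bromo group in the bromo member, an ethyl group in the ethyl member. On the left-hand side, C6 holds it beside the double bond to C7; on the right-hand side, beside the double bond to C3. The group therefore sits on an atom whose bonds change, and that atom is next to C7, which takes a new bond.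

Neither the kind of energy nor the medium changes: each number is an electronic reaction energy in the gas phase; which member has the lower, that is the more negative, reaction energy is said only for differences above 1.0 kcal/mol; the four numbers rest on the structures optimised at B3LYP-D3(BJ)/def2-SVP; either member's reaction energy is a difference between the separate, relaxed molecules of the two sides: right-hand side less left-hand side.

The bromo member's reaction energy at M06-2X/def2-TZVP amounts to -36.5 kcal/mol, the ethyl member's to -33.0 kcal/mol: the bromo member is lower in reaction energy by 3.5 kcal/mol.

Taken at ωB97M-V/def2-TZVP, the reaction energy is -36.1 kcal/mol in the bromo member's case and -32.8 kcal/mol in the ethyl member's; the difference comes to 3.3 kcal/mol, and the lower value belongs to the bromo member.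

The ethyl member's reaction energy less the bromo member's equals the energy of an exchange on paper, in which the ethyl member's reaction runs forwards and the bromo member's backwards.

On going from M06-2X/def2-TZVP to ωB97M-V/def2-TZVP the reaction energy of the bromo member shifts by +0.4 kcal/mol, the one of the ethyl member by +0.2 kcal/mol; the difference was +3.5 kcal/mol and becomes +3.3 kcal/mol: a change of 0.2 kcal/mol.

For 112 pairs from 141 reactions of the class, signs aside, the median is 0.5 kcal/mol for a reaction energy's shift and 0.3 kcal/mol for a difference's change, and 0.5 kcal/mol bounds the change in eight pairs out of ten; ranking is possible at M06-2X/def2-TZVP for 85 pairs: at ωB97M-V/def2-TZVP the ranking comes out the same in 80, opposite in none, too close to call in 5; that count includes this pair.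

Given a further pair from this class, take the difference as it stands at M06-2X/def2-TZVP and use that value at ωB97M-V/def2-TZVP: eight pairs out of ten stay within 0.5 kcal/mol; in 80 of the 85 ranked pairs the lower member stays the same; the 0.3 kcal/mol of a difference compares with 0.5 kcal/mol for a reaction energy on its own: larger, though not double; agreement between the two settings is counted; the accuracy of either level is a separate matter.

This pair: a change of 0.2 kcal/mol in the difference, within the 0.5 kcal/mol that covers eight pairs in ten; the bromo member stays the lower member, at M06-2X/def2-TZVP and at ωB97M-V/def2-TZVP.

How often such an estimate holds was counted on some computed cases of the class; for further cases it may hold less often.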